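Notes to self on one radical step. What the forecaster could see: the structures, the bonds that change, the level, the medium and what was asked. What it could not see: any number from the calculation.

The step as drawn: `Cc1sc(N[c:7]2ccc(O)[cH:3][cH:5]2)nc1-c1ccc(Cl)cc1.[CH3:9]>>Cc1sc(N[C:7]2=CC=C(O)[CH:3][C@@H:5]2[CH3:9])nc1-c1ccc(Cl)cc1`.

The change drawn is an addition of a small carbon radical to a ring carbon of a six-membered aromatic ring.

Reading the drawing: the six-membered ring carries a hydroxyl group on the carbon para to C7. A nitrogen links C7 to a thiazole ring with a methyl group and a chlorophenyl group on it. In the drawn product C5-C9 forms, C5 holds the methyl carbon C9 and one hydrogen, and C3 is drawn as the radical carbon.

The forecaster reasoned that the methyl radical was reactive and nearly neutral in polarity. It expected an exothermic addition with an early transition state. The forecaster argued that the ring would have to give up part of its aromatic stabilisation. That cost should keep the electronic barrier from vanishing. The forecaster thought the amino group beside C5 would lower that barrier a little. It reasoned that joining two separate species would cost translational and rotational entropy. Zero-point changes should add a bit more. The free energy barrier should then be the electronic barrier plus these costs. The forecaster inferred that an early transition state would leave the forming C5-C9 bond long.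

For the energies, barriers start from the separated molecules, as gas-phase free energy (low modes treated after Grimme, 298 K, 1 atm). Structures and energies were computed with a neural network potential, OrbMol v2.

The climb comes out as a barrier of 18.4 kcal/mol. The blind guess of 15.5 kcal/mol for the barrier was 2.9 kcal/mol too low. The path was followed from one starting conformer.

Across the whole step, the calculation returns a -5.0 kcal/mol reaction energy, between the separated, relaxed molecules of both sides.

Now the geometry, beginning with the ring around C5, which shows C5-C3 of length 1.39 Å at the reactant end, beside C7-C5 measuring 1.39 Å at the start of the path. Next comes C5-C3 measuring 1.41 Å at the transition state, beside a C7-C5 distance of 1.41 Å in the transition structure. The ring set closes with a C5-C3 separation of 1.50 Å at the product end, beside C7-C5 of length 1.50 Å at the product end.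

The bond to the methyl carbon shows C5-C9 at 1.54 Å at the product end, against C5-C9 measuring 2.20 Å at the transition state. The guess of 2.29 Å for C5-C9 proved 0.09 Å too long. The potential approximates ωB97M-V in def2-TZVPD. To agree with DFT on like steps, the energy of the separated reactants was raised by four tenths of a kcal/mol.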